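Question: how high is the barrier when `[O-:9][N+:6]#[C:8]c1cccc(F)c1` adds to `COC(=O)[C:5]#[C:1]C(F)(F)F` to give `COC(=O)c1c(-c2cccc(F)c2)noc1C(F)(F)F`, and what does that number depend on?

Read the drawn structures. In the nitrile oxide, C8 carries the fluorophenyl ring and is joined through N6 to the terminal oxygen O9, which bears the formal negative charge. In the alkyne, C5 carries the methyl ester group and C1 the trifluoromethyl group. The bond C8-C5 forms and the bond O9-C1 forms, so a ring closes. At the saddle point the reacting atoms make a ring of five atoms.

The forecaster reasoned that two pi bonds are traded for two sigma bonds and a stable ring. It reasoned further that the dipole gives up its energy-rich character, so the reaction should release a great deal of energy. For the barrier, the forecaster argued that the ester and trifluoromethyl groups make the alkyne a good partner for the carbon end of the dipole. The forecaster thought that the aryl group on the dipole would take away some reactivity. It expected bending of the two linear partners to add some cost.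

A convention comes before any energy: what follows is electronic energy at ωB97M-V/def2-TZVP on geometries from B3LYP-D3(BJ)/def2-SVP in the gas phase wherever nothing else is named, with each barrier counted from the separated molecules. The saddle point then stands at a barrier in electronic energy above the separated molecules at ωB97M-V/def2-TZVP//B3LYP-D3(BJ)/def2-SVP in the gas phase that comes to 7.3 kcal/mol. The blind forecast of 12.0 kcal/mol for the barrier in electronic energy above the separated molecules at ωB97M-V/def2-TZVP//B3LYP-D3(BJ)/def2-SVP in the gas phase came out 4.7 kcal/mol too high. For the whole step the calculation finds a -87.7 kcal/mol reaction energy in electronic energy between the separate, relaxed molecules of the two sides at ωB97M-V/def2-TZVP//B3LYP-D3(BJ)/def2-SVP in the gas phase. On the product side, the blind forecast of -72.0 kcal/mol for the reaction energy in electronic energy between the separate, relaxed molecules of the two sides at ωB97M-V/def2-TZVP//B3LYP-D3(BJ)/def2-SVP in the gas phase came out 15.7 kcal/mol too high.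

Now the kind of energy. With the vibrational ground level included, going from electronic energy to electronic energy with zero-point energy at B3LYP-D3(BJ)/def2-SVP in the gas phase moves the barrier, counted from the separated molecules, by 0.5 kcal/mol, which counts as about the same. As for the thermal correction, going from electronic energy to enthalpy at B3LYP-D3(BJ)/def2-SVP in the gas phase moves the barrier, counted from the separated molecules, by 0.2 kcal/mol, which counts as about the same. The free energy of activation is the difference in free energy between the transition state and the chosen starting point, and it is the quantity that enters the rate constant. For this step, going from electronic energy to free energy (harmonic, 1 atm) at B3LYP-D3(BJ)/def2-SVP in the gas phase raises the barrier, counted from the separated molecules, by 15.0 kcal/mol. With the soft vibrations treated after Grimme, the result is a barrier in free energy (low modes after Grimme, 1 atm) above the separated molecules at ωB97M-V/def2-TZVP//B3LYP-D3(BJ)/def2-SVP in the gas phase that comes to 22.9 kcal/mol. Changing the standard state as well leads to a barrier in free energy (low modes after Grimme, 1 M) above the separated molecules at ωB97M-V/def2-TZVP//B3LYP-D3(BJ)/def2-SVP in the gas phase that comes to 21.0 kcal/mol.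

Finally the starting point of the count. The two partners can form a complex, and from there the same saddle point has a barrier in electronic energy above the complex of the two partners at ωB97M-V/def2-TZVP//B3LYP-D3(BJ)/def2-SVP in the gas phase that comes to 14.1 kcal/mol. The Grimme treatment from that zero yields a barrier in free energy (low modes after Grimme, 1 atm) above the complex of the two partners at ωB97M-V/def2-TZVP//B3LYP-D3(BJ)/def2-SVP in the gas phase that comes to 15.0 kcal/mol. On the geometry level itself, counted from the complex of the two partners the barrier in electronic energy at B3LYP-D3(BJ)/def2-SVP in the gas phase is 9.0 kcal/mol higher than counted from the separated molecules. Keep basis-set superposition in mind: with a double-zeta basis, partners that sit close use each other's basis functions, so the complex and the saddle point both come out a few kcal/mol too low relative to the separated molecules.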